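`COC(=O)[C:1](C)=[N+:3]=[N-:8].C/[N:7]=[CH:6]/CC(F)(F)F`

What is the barrier of this step, when one saddle point can be quoted as several different numbers?

The ring of atoms in which the bonds change has five members, C1, N3, N8, N7 and C6, in the reaction `COC(=O)[C:1](C)=[N+:3]=[N-:8].C/[N:7]=[CH:6]/CC(F)(F)F>>COC(=O)[C@:1]1(C)[N:3]=[N:8][N:7](C)[C@H:6]1CC(F)(F)F`. C1 carries a methyl group and the ester group. N7 carries a methyl group, and C6 carries the trifluoroethyl group. Two bonds form, C1-C6 and N8-N7. C1-N3 drops to a single bond, and C6-N7 drops to a single bond. The step drawn here, read from left to right, is a 1,3-dipolar cycloaddition of a diazo compound to an imine.

How high is the saddle point between these structures? In which kind of energy is that height read, and from which zero is it counted?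

As the convention for this answer, unless the sentence names something else, read every energy as electronic energy at ωB97M-V/def2-TZVP on geometries from B3LYP-D3(BJ)/def2-SVP in the gas phase and every barrier as measured from the separated molecules. The calculation assigns the step a barrier of 22.7 kcal/mol at ωB97M-V/def2-TZVP//B3LYP-D3(BJ)/def2-SVP in the gas phase, in electronic energy, above the separated molecules.

The next term is zero-point energy, and with it the step carries a barrier of 24.2 kcal/mol at ωB97M-V/def2-TZVP//B3LYP-D3(BJ)/def2-SVP in the gas phase, in electronic energy with zero-point energy, above the separated molecules. Enthalpy is the next kind, where the computed value is a barrier of 23.4 kcal/mol at ωB97M-V/def2-TZVP//B3LYP-D3(BJ)/def2-SVP in the gas phase, in enthalpy, above the separated molecules.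

The free energy of activation is the difference in Gibbs free energy between the transition state and the starting point, at a stated temperature and standard state. The harmonic treatment of the vibrations yields a barrier of 38.1 kcal/mol at ωB97M-V/def2-TZVP//B3LYP-D3(BJ)/def2-SVP in the gas phase, in free energy (harmonic, 1 atm), above the separated molecules. Treating the low modes after Grimme gives a barrier of 38.9 kcal/mol at ωB97M-V/def2-TZVP//B3LYP-D3(BJ)/def2-SVP in the gas phase, in free energy (low modes after Grimme, 1 atm), above the separated molecules. The last setting is the standard state, and the harmonic treatment there yields a barrier of 36.2 kcal/mol at ωB97M-V/def2-TZVP//B3LYP-D3(BJ)/def2-SVP in the gas phase, in free energy (harmonic, 1 M), above the separated molecules. With the low modes after Grimme, that standard state yields a barrier of 37.0 kcal/mol at ωB97M-V/def2-TZVP//B3LYP-D3(BJ)/def2-SVP in the gas phase, in free energy (low modes after Grimme, 1 M), above the separated molecules.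

Every number so far starts from the separated molecules. Where else can the count begin? The two partners also form a complex, and this minimum stands at the reactant end of the path. Counted from that complex, the step has a barrier of 29.4 kcal/mol at ωB97M-V/def2-TZVP//B3LYP-D3(BJ)/def2-SVP in the gas phase, in electronic energy, above the complex of the two partners. In free energy, the same zero carries a barrier of 33.5 kcal/mol at ωB97M-V/def2-TZVP//B3LYP-D3(BJ)/def2-SVP in the gas phase, in free energy (harmonic, 1 M), above the complex of the two partners. How far apart do the two zeros lie? Counted from the complex of the two partners the barrier in electronic energy at B3LYP-D3(BJ)/def2-SVP in the gas phase is 9.7 kcal/mol higher than counted from the separated molecules. One caution: in a basis of this size each partner borrows the other's basis functions once the two are close, which lowers the complex and the transition state by a few kcal/mol against the separated molecules (basis-set superposition).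

Where does the step lead? The step shows a -14.3 kcal/mol reaction energy at ωB97M-V/def2-TZVP//B3LYP-D3(BJ)/def2-SVP in the gas phase, in electronic energy, between the minima at the two ends of the path. The path carries a -8.9 kcal/mol reaction energy at B3LYP-D3(BJ)/def2-SVP in the gas phase, in electronic energy, between the minima at the two ends of the path.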